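At the reactant end of the path stands an open-chain molecule, and the step turns it into a ring. With the reacting atoms labelled, the step is drawn as `C/[N:2]=[C:8](\c1cc(F)cc(F)c1)[N:4]=[N+:9]=[N-:3]>>C[n:2]1[c:8](-c2cc(F)cc(F)c2)[n:4][n:9][n:3]1`.

As drawn, from left to right, this step is an azide-tetrazole ring closure.

Consider the reactant as drawn. C8 carries the difluorophenyl ring and stands between two nitrogens: it is double-bonded to N2, which bears the methyl group, and single-bonded to N4. N4 is the end of a chain of three nitrogens, N4, N9 and N3, joined by two double bonds. N9 carries a formal positive charge and N3 a formal negative charge. N2 and N3 have no bond between them. In the drawn product they do: N2, C8, N4, N9 and N3 make up a five-membered ring, with the methyl group on N2 and the difluorophenyl ring on C8. Reactant and product hold the same atoms; nothing enters or leaves. The aryl ring carries its two fluorine atoms in the two positions meta to C8, and no bond to the aryl ring or to the methyl group appears among the bonds that change.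

One bond forms: N2-N3, which closes the ring. It is the bond to follow along the path, by its length and its bond order, and charges are IAO charges and bond orders are Wiberg bond orders in the IAO basis. Within the ring, C8-N4 gains double-bond character, and N2-C8 and N4-N9 drop to single bonds.

Several questions are open. Where along the stretch in which the bonds change does the transition state lie, and how high does it stand? How many stages does the path have? And where does N2-N3 pass the middle of its change?

For the heights that come next, the level is B3LYP-D3(BJ)/def2-SVP in the gas phase and the energies are given in electronic energy, unless something else is named; a barrier is counted from the minimum at the reactant end of the path.

At the saddle point the pair to look at is N2 and N3, the two atoms that must bond for the ring to close. 32% into the stretch of the path in which the bonds change, the electronic energy at B3LYP-D3(BJ)/def2-SVP in the gas phase stands at 13.2 kcal/mol above the minimum at the reactant end of the path; N2-N3 is 2.19 Å long (bond order 0.32). The climb comes out as a 13.2 kcal/mol barrier in electronic energy above the minimum at the reactant end of the path at B3LYP-D3(BJ)/def2-SVP in the gas phase, and beside it stands a 13.9 kcal/mol barrier in electronic energy above the minimum at the reactant end of the path at ωB97M-V/def2-TZVP//B3LYP-D3(BJ)/def2-SVP in the gas phase. Judged by how far the bond changes have come, the transition state is early. The path has a single stage.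

The next thing to look at is the new bond itself, on the far side of the saddle point. N2-N3 is half changed at 59% of the stretch of the path in which the bonds change. The same pair of atoms is worth one more look towards the close of the stretch, where the five ring atoms are joined. 97% into the stretch of the path in which the bonds change, the electronic energy at B3LYP-D3(BJ)/def2-SVP in the gas phase stands at 11.7 kcal/mol below the minimum at the reactant end of the path; N2-N3 is 1.44 Å long (bond order 1.13).

The point at 97% of that stretch is not the path's end: its energy stands 6.1 kcal/mol above the minimum at the product end of the path. The step as a whole has a reaction energy of -17.8 kcal/mol in electronic energy between the minima at the two ends of the path at B3LYP-D3(BJ)/def2-SVP in the gas phase.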